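`Clc1ccc([C@H:7]2[CH2:9][CH:4]=[N:5]2)cc1`

C9-C7 breaks, N5-C7 rises to a double bond, C9-C4 rises to a double bond and C4-N5 drops to a single bond. The whole step is written `Clc1ccc([C@H:7]2[CH2:9][CH:4]=[N:5]2)cc1>>Clc1ccc(/[CH:7]=[N:5]\[CH:4]=[CH2:9])cc1`.

For a synthetic chemist the starting material is a nitrogen ring with one substituent, and it pays to walk round it atom by atom. The structure is `Clc1ccc([C@H]2CC=N2)cc1`, and with its labels it reads `Clc1ccc([C@H:7]2[CH2:9][CH:4]=[N:5]2)cc1`. The ring with the nitrogen holds four atoms, three carbons and one nitrogen. Going round, C7 is joined to C9, C9 to C4, C4 to N5, and N5 to C7. C4 and N5 share the double bond of the ring, and C4 carries one hydrogen. C9 is a plain methylene group with two hydrogens. N5 carries neither hydrogen nor group. C7 is the saturated carbon on nitrogen: it carries one hydrogen and a para-chlorophenyl group, and it is the one stereocentre in the molecule. The chlorine stands on the benzene ring, opposite the point where C7 is attached.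

The product is `C=C/N=C\c1ccc(Cl)cc1`, labelled `Clc1ccc(/[CH:7]=[N:5]\[CH:4]=[CH2:9])cc1`. It is an open chain, and the benzene ring is the one ring left in it. The chain runs from C9 through C4 and N5 to C7, and on to the chlorophenyl group. C9 is now a methylene end, and with C4 and its hydrogen it makes up a vinyl group on N5. C7 keeps its hydrogen and its chlorophenyl group, and it has stopped being a stereocentre. The double bond at C7 is drawn in the (Z) form. The benzene ring and its chlorine come through the step as they went in. Reactant and product are isomers, with the same atoms in a new arrangement.

As drawn, this reaction is a four-electron ring opening of a 1-azetine; a card of that class is counted over 44 such reactions that we have computed ourselves, each with a path that joins its two ends; all of them are computed here along the path that forms the new carbon-nitrogen double bond in the (Z) form, and start from a 1-azetine with a group at position 4, the saturated carbon on nitrogen. Energies are electronic energies at ωB97M-V/def2-TZVP//B3LYP-D3(BJ)/def2-SVP in the gas phase; a barrier counts from the minimum at the reactant end of the path. The card's median barrier is 39.2 kcal/mol, and eight of ten of its barriers lie between 35.7 kcal/mol and 42.9 kcal/mol. Tried on its own members, each left out in turn, the median of the others misses the calculated barrier by 1.9 kcal/mol on the mean; 68% of these estimates lie within two kcal/mol. The card's estimate for this reaction, made without it, comes to 39.2 kcal/mol. Its calculated barrier is 39.2 kcal/mol. This barrier lies inside the span in which eight of ten of the card's barriers lie. The estimate came out exactly right, to the tenth; the card's mean error is 1.9 kcal/mol. At the saddle point, for C9-C7 the card's middle eight tenths run from 2.13 Å to 2.17 Å, the card's estimate is 2.16 Å, the calculated length 2.16 Å. Judged by how far the bond changes have come, the transition state is central.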